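I read the drawing before anything else. `C[N+:1](=[CH2:3])[CH-:7][C:4](C(F)F)=[C:5](C)[CH3:9]>>C[N:1]([CH3:3])/[CH:7]=[C:4](/C(F)F)[C:5](C)=[CH2:9]` N1 carries a formal plus charge, a methyl group and the methylene end C3. C7, also on N1, carries a formal minus charge and one hydrogen. C4, next to C7, holds the difluoromethyl group and a double bond to C5. C5 bears two methyl groups, and one of them is C9, the carbon that holds H9. As drawn, from left to right, this step is a [1,6] shift of hydrogen from a methyl group, cis to the dipole on the far carbon of the vinyl group, to the methylene end of a vinyl azomethine ylide, giving an N-methyl-1-aminodiene.

One bond forms, H9-C3, and one breaks, H9-C9. C9-C5 rises to a double bond. C4-C7 rises to a double bond. C5-C4 drops to a single bond. N1-C3 drops to a single bond. The formal charges are gone on the product side.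

What must I settle? How high is the barrier for H9 to pass from C9 to C3? Which number do I mean, when one saddle point can be quoted as several? From where do I count? Where does the step end?

I fix my convention now: the level is ωB97M-V/def2-TZVP//B3LYP-D3(BJ)/def2-SVP in the gas phase, the energies are given in electronic energy and a barrier is counted from the reactant at its lowest located minimum, unless something else is named. I begin with the bare electronic energy. The saddle point comes out with a barrier that comes to 6.3 kcal/mol in electronic energy above the reactant at its lowest located minimum at ωB97M-V/def2-TZVP//B3LYP-D3(BJ)/def2-SVP in the gas phase.

Now I go through the kinds of energy, one at a time. With zero-point energy in, I arrive at a barrier that comes to 4.6 kcal/mol in electronic energy with zero-point energy above the reactant at its lowest located minimum at ωB97M-V/def2-TZVP//B3LYP-D3(BJ)/def2-SVP in the gas phase. Enthalpy is next, and the calculation has a barrier that comes to 3.9 kcal/mol in enthalpy above the reactant at its lowest located minimum at ωB97M-V/def2-TZVP//B3LYP-D3(BJ)/def2-SVP in the gas phase.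

The free energy of activation is the difference in Gibbs energy between the saddle point and the starting state, the quantity that enters the rate of a step. The harmonic treatment gives a barrier that comes to 5.7 kcal/mol in free energy (harmonic, 1 atm) above the reactant at its lowest located minimum at ωB97M-V/def2-TZVP//B3LYP-D3(BJ)/def2-SVP in the gas phase. The low modes after Grimme give a barrier that comes to 5.3 kcal/mol in free energy (low modes after Grimme, 1 atm) above the reactant at its lowest located minimum at ωB97M-V/def2-TZVP//B3LYP-D3(BJ)/def2-SVP in the gas phase.

The standard state is my next switch. I change it and keep the harmonic modes, which gives a barrier that comes to 5.7 kcal/mol in free energy (harmonic, 1 M) above the reactant at its lowest located minimum at ωB97M-V/def2-TZVP//B3LYP-D3(BJ)/def2-SVP in the gas phase. With the low modes after Grimme, the same change gives a barrier that comes to 5.3 kcal/mol in free energy (low modes after Grimme, 1 M) above the reactant at its lowest located minimum at ωB97M-V/def2-TZVP//B3LYP-D3(BJ)/def2-SVP in the gas phase.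

Now the zero of the count. The minimum at the reactant end of the path is a starting point of its own. From it, the calculation has a barrier that comes to 6.3 kcal/mol in electronic energy above the minimum at the reactant end of the path at ωB97M-V/def2-TZVP//B3LYP-D3(BJ)/def2-SVP in the gas phase.

Where does the step lead? The path closes with a -23.9 kcal/mol reaction energy in electronic energy between the minima at the two ends of the path at B3LYP-D3(BJ)/def2-SVP in the gas phase. The calculation also reports a -27.1 kcal/mol reaction energy in electronic energy between the minima at the two ends of the path at ωB97M-V/def2-TZVP//B3LYP-D3(BJ)/def2-SVP in the gas phase.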